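In the reaction `CC[C:9](=O)[N:6](C)/[CH:4]=[N:8]/C1CCC1>>CC[C:9](=O)[N:8](C1CCC1)/[CH:4]=[N:6]/C`, three groups stand around the reacting atoms: a propanoyl group, a methyl group and a cyclobutyl group. N6 has three neighbours, namely the methyl carbon, the carbonyl carbon C9 of the propanoyl group, and the methine carbon C4. C4 carries one hydrogen and is drawn with a double bond to N8, whose other neighbour is a carbon of the four-membered ring.

As drawn, from left to right, this step is a 1,3-shift of an acyl group between the two nitrogens of an amidine.

The carbon C9 bears the carbonyl oxygen and an ethyl group, and its third bond runs to N6 in the reactant. The two nitrogens are linked through C4 alone, which gives the open chain C9, N6, C4, N8. N6 carries the methyl group and N8 the cyclobutyl group, so the two ends of the chain are different, and reactant and product are distinct isomers. The new bond C9-N8 forms and C9-N6 breaks. N6-C4 rises to a double bond, and C4-N8 drops to a single bond. In the product `CC[C:9](=O)[N:8](/[CH:4]=[N:6]/C)C1CCC1`, N8 bears the propanoyl group next to its cyclobutyl group, and N6 has two neighbours, the methyl carbon and C4.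

Both barriers count from the reactant at its lowest located minimum, at B3LYP-D3(BJ)/def2-SVP, with geometries and harmonic frequencies of that level, as an ideal gas at 298.15 K and 1 atm; in this class one molecule passes through the saddle point. A Gibbs free energy of activation adds to the electronic barrier the changes in zero-point energy, thermal enthalpy and, times minus the temperature, entropy. A correction of -1.3 kcal/mol leads from this step's barrier of 40.3 kcal/mol in electronic energy to 39.0 kcal/mol in free energy. 86 steps of the class are counted: their median correction is -1.4 kcal/mol, and four of five run from -2.3 kcal/mol to -0.7 kcal/mol; this step's correction lies inside that range. With only the electronic barrier of a further step in hand: take off 1.4 kcal/mol, keep 0.9 kcal/mol as margin; at least four of five counted steps lay inside. On this step the rule predicts 38.9 kcal/mol, the calculation finds 39.0 kcal/mol, 0.1 kcal/mol away, inside the margin.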